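The forecaster's first thought on seeing the two structures was of a sulfoxide and a sulfenate ester, a pair that should interconvert. With labels on the reacting atoms, the reaction is `CCC[S@@:4]([CH2:6][CH:7]=[CH2:1])=[O:5]>>CCC[S:4][O:5][CH2:1][CH:7]=[CH2:6]`. As drawn, from left to right, this step is a [2,3]-sigmatropic rearrangement of an allylic sulfoxide or selenoxide (the Mislow-Evans type). On the left, S4 carries the propyl chain, O5 and C6; C6 is joined to C7, and C7 is joined to C1 by a double bond. On the right, O5 stands between S4 and C1, S4-O5 has dropped from a double to a single bond, and the carbon-carbon double bond lies between C7 and C6. The bond C1-O5 forms and the bond C6-S4 breaks, in the same step as drawn.

The forecaster pictured O5 attacking the terminal alkene carbon while the bond to sulfur broke in concert. It reasoned that the step should be thermally accessible near or somewhat above room temperature. From that accessibility the forecaster inferred its value for the barrier. The forecaster expected the sulfenate ester to be less stable than the sulfoxide, and it reasoned that the transition state should lean somewhat toward the product side. The forecaster judged the step to be roughly thermoneutral to mildly endothermic. It concluded that the two bond changes should be comparable in progress and that the transition state should be central. The forecaster expected the forming carbon-oxygen bond to be long because oxygen would approach a carbon whose pyramidalization should be incomplete. The breaking carbon-sulfur bond should be stretched from its equilibrium length, the forecaster reasoned.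

The optimised structures can now speak, beginning with the bond to sulfur. The path starts from C6-S4 measuring 1.89 Å at the reactant end of the path and passes through C6-S4 measuring 2.46 Å at the transition state. The forecast of 2.30 Å for C6-S4 is 0.16 Å shorter than the calculated value. The new carbon-oxygen bond comes to C1-O5 measuring 1.43 Å at the product end of the path, and the saddle point has C1-O5 measuring 2.07 Å at the transition state. The forecast of 2.10 Å for C1-O5 is 0.03 Å longer than the calculated value and counts as a hit.

Distances are one measure of the saddle point, and electron sharing is another. The bond orders are of Wiberg's kind, in the IAO basis and the charges are IAO charges, at B3LYP-D3(BJ)/def2-SVP. The two reacting bonds stand at a bond order of 0.36 for C1-O5 at the transition state and a bond order of 0.36 for C6-S4. Around them the framework has a bond order of 1.47 for C7-C6, a bond order of 1.47 for C1-C7 and a bond order of 1.16 for S4-O5. How far has each reacting bond come? C1-O5 has covered 36% of the way to its product bond order, and C6-S4 has covered 55% of the way to its product bond order. The two forming and breaking bonds have made 46% of their change in bond order on average. The blind forecast that the transition state would be central holds: this is a central transition state. At the transition state, C1-O5 is less advanced than C6-S4. Along the path the bonds change in one stage.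

The atoms of the ring can also be followed one at a time. Sulfur appears as S4 with a charge of 1.01 e at the reactant end of the path and then S4 with a charge of 0.65 e at the transition state. Oxygen appears as O5 with a charge of -0.87 e at the reactant end of the path and then O5 with a charge of -0.69 e at the transition state. At one allyl end the calculation has C1 with a charge of -0.27 e at the reactant end of the path and C1 with a charge of -0.17 e at the transition state. At the other end stand C6 with a charge of -0.38 e at the reactant end of the path and C6 with a charge of -0.28 e at the transition state.

The energies remain. Here the level is PBE0-D3(BJ)/def2-TZVP//B3LYP-D3(BJ)/def2-SVP in the gas phase, energies are told in electronic energy with zero-point energy and a barrier is measured from the minimum at the reactant end of the path, save where something else is named. For the step as a whole, the calculation gives a reaction energy of 4.2 kcal/mol at PBE0-D3(BJ)/def2-TZVP//B3LYP-D3(BJ)/def2-SVP in the gas phase, in electronic energy with zero-point energy, between the minima at the two ends of the path. Going from the gas phase to a conductor-like polarizable continuum model of acetonitrile at B3LYP-D3(BJ)/def2-SVP, in electronic energy, raises the barrier, counted from the reactant at its lowest located minimum, by 3.0 kcal/mol. Going from the gas phase to a conductor-like polarizable continuum model of toluene at B3LYP-D3(BJ)/def2-SVP, in electronic energy, raises the barrier, counted from the reactant at its lowest located minimum, by 1.6 kcal/mol. The height of the barrier itself comes at the end of this account. Level after level on the same structures (the saddle point and the minima on both sides, from B3LYP-D3(BJ)/def2-SVP), the barrier in electronic energy with zero-point energy above the minimum at the reactant end of the path in the gas phase reads 12.3 kcal/mol at B3LYP-D3(BJ)/def2-SVP, 18.9 kcal/mol at M06-2X/6-31G(d), 24.7 kcal/mol at ωB97M-V/def2-TZVP, 20.3 kcal/mol at ωB97X-D/6-311+G(d,p) and 22.0 kcal/mol at PBE0-D3(BJ)/def2-TZVP. The blind forecast of 23.0 kcal/mol for the barrier in electronic energy with zero-point energy above the minimum at the reactant end of the path at PBE0-D3(BJ)/def2-TZVP//B3LYP-D3(BJ)/def2-SVP in the gas phase lies 1.0 kcal/mol over the calculated value and counts as a hit.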